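Notes to self on a one-group comparison. Start with the drawings. The dienophile in both reactions is `N#C/[CH:5]=[CH:8]\C#N`, with one cyano group on C5 and one on C8. The diene is `[CH2:3]=[CH:4]/[CH:7]=[CH:6]/C` in the methyl member and `[CH2:3]=[CH:4]/[CH:7]=[CH:6]/COC` in the methoxymethyl member. C3 is a bare methylene end, C4 and C7 are the inner diene carbons, and C6 is the other diene end. The group that varies sits directly on C6, an atom that gains a bond. Both groups reach C6 through a saturated carbon, and the methoxymethyl group has an ether oxygen on that carbon. Two bonds form, C3-C5 and C6-C8, and they close a six-membered ring. C4-C7 rises to a double bond, while C3-C4, C7-C6 and C5-C8 drop to single bonds. In both members the path is the endo one, and the reacting atoms form a ring of six.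

From the structures one would expect both groups to act on the diene only weakly through that saturated carbon. The forecaster reasoned that methyl should be a mild donor toward the cyano-bearing partner. It expected the ether oxygen to withdraw a little density inductively, and that should leave the diene slightly less electron rich than with plain methyl. The forecaster thought a weak contact between the oxygen and the dienophile might offset this a little. The forecaster concluded that the methyl member would have the slightly lower barrier, with the two barriers effectively the same.

Convention for these notes: barriers are counted from the separated molecules; unless something else is named they are given in electronic energy, in the gas phase, at ωB97M-V/def2-TZVP//B3LYP-D3(BJ)/def2-SVP. The blind forecast that the two barriers would come out about the same does not hold: the barrier in electronic energy above the separated molecules at ωB97M-V/def2-TZVP//B3LYP-D3(BJ)/def2-SVP in the gas phase for the methoxymethyl member, 13.1 kcal/mol, is lower than that for the methyl member, 15.5 kcal/mol. In the calculation, going from methyl to methoxymethyl on C6, the barrier in electronic energy above the separated molecules at ωB97M-V/def2-TZVP//B3LYP-D3(BJ)/def2-SVP in the gas phase of the methoxymethyl member lies 2.4 kcal/mol below that of the methyl member. Turning to the gap itself, the blind forecast of 0.6 kcal/mol for the gap between the two barriers in electronic energy above the separated molecules at ωB97M-V/def2-TZVP//B3LYP-D3(BJ)/def2-SVP in the gas phase came out 1.8 kcal/mol too small.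

Now the two transition states. For the bonds, by bond order is meant the Wiberg bond order in the IAO basis, at B3LYP-D3(BJ)/def2-SVP. The bonds to ask about are C6-C8, on the carbon that carries the group, and then C3-C5 at the methylene end. The two members are about the same in the mean share of their change in bond order that the two forming bonds have made, the share of its change in bond order that C3-C5 has made, the share of its change in bond order that C6-C8 has made and the synchronicity, all at the transition state. As for the place on the path, the transition state is early in both members. Computed at the product end of the step, the reaction energy in electronic energy between the separate, relaxed molecules of the two sides at ωB97M-V/def2-TZVP//B3LYP-D3(BJ)/def2-SVP in the gas phase for the methoxymethyl member, -50.9 kcal/mol, is lower than that for the methyl member, -48.3 kcal/mol. One last pair of barriers from the calculation, at the level used for the geometries: the barrier in electronic energy above the separated molecules at B3LYP-D3(BJ)/def2-SVP in the gas phase for the methyl member, 10.0 kcal/mol, is higher than that for the methoxymethyl member, 7.2 kcal/mol.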